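`OC[C@]1([CH:11]=[O:15])[NH:3][CH2:12]1>>OCC1([CH2:11][OH:15])[N:3]=[CH:12]1` is the first reaction and `[H]/[N:6]=[C:5]([CH:7]=O)\[CH:10]=[C:14](/C)N>>C[C:14](N)([CH:7]=O)[CH:10]=[C:5]=[NH:6]` the second reaction. Each drawing has one neutral molecule on its left and one on its right, with seven heavy atoms in the first reaction and eight in the second. What the two reactions do can be read from these drawings, and the discussion starts there.

The first reaction starts from a three-membered ring of two carbons and one nitrogen. One ring carbon is quaternary and carries two groups, a hydroxymethyl group and a formyl group, and the formyl group is made up of C11 and O15 with the hydrogen on C11. The ring nitrogen, N3, holds H3, and the third ring atom, C12, is a methylene carbon holding H12 and another hydrogen. The quaternary carbon is the one stereocentre of the reactant, and the drawing marks it.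

Two hydrogens travel. H12 moves from C12 to C11: C12-H12 breaks and C11-H12 forms. H3 moves from N3 to O15: N3-H3 breaks and O15-H3 forms. In the same step, C12-N3 rises to a double bond and C11-O15 drops to a single bond. Counted off the drawing, two bonds form and two break, and all four end at a hydrogen. The reacting atoms form a ring of six atoms at the transition state: C11, O15, H3, N3, C12 and H12. Every heavy atom keeps the neighbours it had, and the two sides of the arrow hold the same atoms. At the end the formyl group has become a second hydroxymethyl group, the ring still has three atoms and now holds a carbon-nitrogen double bond, and the quaternary carbon bears two identical groups, so the stereo mark is gone from the product. In bookkeeping terms, the ring gives up two hydrogens and the former formyl group takes up two.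

The calculation follows the molecule from the left side of the drawing through one saddle point to the right side. All barriers here stand at ωB97M-V/def2-TZVP on geometries from B3LYP-D3(BJ)/def2-SVP in the gas phase; each barrier is counted from the minimum at the reactant end of the path. Zero-point and thermal terms come from a frequency calculation at B3LYP-D3(BJ)/def2-SVP, at 298.15 K. For the first reaction, in kcal/mol: 87.3 in electronic energy, 82.2 with zero-point energy, 82.0 as an enthalpy, 82.4 as a free energy (harmonic, 1 atm), 82.4 as a free energy (low modes after Grimme, 1 M).

The second reaction starts from an open chain, with no ring in the drawing. C5 carries three groups: an imine nitrogen, N6, with its hydrogen; a formyl group, bound through C7; and the vinyl carbon C10. C10 is double-bonded to C14, and C14 bears a methyl group and an amino group. The reactant thus holds a carbon-nitrogen, a carbon-oxygen and a carbon-carbon double bond, and the drawing marks the arrangement about the first and the last of them.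

What travels here is the formyl group itself. C5-C7 breaks and C14-C7 forms, carrying C7 from one end of the chain C5, C10, C14 to the other. In the same step, C14-C10 drops to a single bond and C5-C10 rises to a double bond. C5-N6 is drawn double on both sides, and C5 stands in the product with double bonds to C10 and to N6, a cumulated unit that ends in the nitrogen with its hydrogen. By the drawing's count, one bond forms and one breaks, both at C7. Every hydrogen stays on the atom that held it on the left. C14 carries four different groups in the product, namely methyl, amino, formyl and the chain through C10, and the drawing gives that new stereocentre no mark. Four of the five named atoms form a ring at the transition state, and C5-N6, a bond that changes only in its computed order, lies outside it.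

Followed through its one saddle point, the calculation takes the open chain to the product with the shifted formyl group. The second reaction's barrier in kcal/mol: electronic energy 85.9; with zero-point energy 83.1; enthalpy 82.9; free energy (harmonic, 1 atm) 83.7; free energy (low modes after Grimme, 1 M) 83.6.

Each drawing begins with one molecule. Moving the standard state from 1 atm to 1 M leaves both free-energy barriers as they are: in each reaction one species goes in and one saddle point comes out. Apart from the standard state, the last step moves the first reaction's barrier by about 0.0 and the second's by about -0.2 kcal/mol: the low modes' treatment after Grimme.

Back at the drawings, both reactions are isomerisations, each with a single molecule on either side of the arrow. Each reactant bears a formyl group, and each also bears nitrogen. The formyl group is consumed in the first reaction and travels intact in the second. In the first reaction two hydrogens move and the connections among the heavy atoms stay as drawn; in the second reaction the hydrogens stay and the connections among the heavy atoms are rewired. A three-membered ring stands on both sides of the first reaction, and the second reaction has none on either side. The first reaction ends with two hydroxyl groups and a ring imine, the second with an amino group, a formyl group and a cumulated chain.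

Read off the pair of drawings, one or more of the bonds that form or break in the first reaction end at a hydrogen atom, in the second reaction none does; both start from one molecule and end as one; the two are paired because their electronic barriers lie within 5.0 kcal/mol, their heavy atoms within three, they share no molecule and are not of one class. The first reaction's barrier is the higher by 1.4 kcal/mol in electronic energy and the lower by 1.2 kcal/mol in free energy (low modes after Grimme, 1 M): the two have changed places. Step by step, the first reaction's barrier less the second's changes by -2.3 with zero-point energy, by 0.0 on the way to enthalpy, by -0.4 on the way to free energy and by +0.1 kcal/mol in the last step: together -2.6 kcal/mol, from +1.4 kcal/mol in electronic energy to -1.2 kcal/mol in free energy (low modes after Grimme, 1 M); a plus raises the first reaction's barrier against the second's. No other step moves the gap as far as zero-point energy does; in 74 of every 100 pairs of this kind (a hydrogen at the changing bonds in one reaction alone; both from one molecule to one) drawn as this one is, computed alike, in which one step leads at all, the same step leads. Adding zero-point energy moves the first reaction's barrier by -5.1 and the second reaction's by -2.8 kcal/mol: the first reaction's step is the lower by 2.3 kcal/mol.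

C12-H12 sits on the methylene carbon of the three-membered ring, the ring atom bonded to N3 and to the quaternary carbon. In the calculation, above 2,500 cm-1 the first reaction has seven modes in the reactant and five at the saddle point, the second eight and eight; in both the first count equals the number of bonds to hydrogen atoms; in the first reaction two bonds to hydrogen break, C12-H12 and N3-H3, and two such modes are missing at the saddle point; in the second reaction none breaks and none is missing. Divided between stretches of bonds to hydrogen and everything else, the first reaction's zero-point step has -9.0 from the modes above 2,500 cm-1 and +3.9 kcal/mol from all other modes together, the second's -0.1 and -2.7 kcal/mol: the part of the modes above 2,500 cm-1 is the lower in the first reaction, by 8.9 kcal/mol. For the pair drawn here, with its two travelling hydrogens on one side and its travelling formyl group on the other, the zero-point step is the lower where a hydrogen is among the atoms whose bonds form or break, as in 79 of 100 pairs of this kind; here every pair of the kind is counted, whichever step leads, and only the two zero-point steps are compared. The modes above 2,500 cm-1 are the stretches of the bonds to hydrogen; in the first reaction the two bonds to hydrogen that break have no such stretch at the saddle point, and these stretches' zero-point energy comes off the barrier; all other modes together take back 6.6 kcal/mol of the 8.9 kcal/mol that the modes above 2,500 cm-1 put between the two zero-point steps.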